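What could the forecaster see? It saw the structures, the level, the medium and the changing bonds of this reaction: `C1CC(Oc2c3cc(ccc3n[c:1]([O-:3])c2CCC)Br)CC1.c1(F)ccc(cc1)[CH2:4][Br:9]>>c1([CH2:4][O:3][c:1]2nc3c(c(OC4CCCC4)c2CCC)cc(cc3)Br)ccc(F)cc1.[Br-:9]`. It saw no number of the calculation. The step is a halide displacement at carbon by an aryloxide.

What can be read off the drawing? The substrate carries the formal negative charge on O3, which sits on C1 next to the ring nitrogen. The fluorobenzyl bromide carries C4, a methylene carbon bonded to Br9 and to the fluorinated ring. O3-C4 is the new bond, and C4-Br9 breaks. Three things have to be known: how high the barrier is, and how long each of these two bonds is at the saddle point.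

The forecaster reasoned that the charge on O3 would be shared with the ring nitrogen and the ring system. It thought that the bromo substituent would draw away a little more. That should make O3 a weak nucleophile for an anion and should raise the barrier above that of a simple alkoxide. The benzylic carbon was thought to offset this, and bromide was expected to be a good leaving group. The forecaster expected a moderate driving force. That should give a fairly central transition state. It pictured a loose geometry at the benzylic carbon, with O3-C4 well above its final length and C4-Br9 clearly stretched.

What can test all this? OrbMol v2 (a neural network potential) supplied coordinates and energies. The scale is gas-phase free energy (low modes treated after Grimme, 298 K, 1 atm), from the two partners' complex, except where stated.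

The height of the climb has to come first. This step has a barrier of 14.8 kcal/mol. The blind forecast of 12.0 kcal/mol for the barrier proved 2.8 kcal/mol too low. A single initial conformer stands behind the barrier.

What can be said of the bonds at the transition state? GFN2-xTB provided charges and Wiberg bond orders. The calculation yields O3-C4 with a bond order of 0.30 in the transition state, C4-Br9 with a bond order of 0.48 and C1-O3 with a bond order of 1.38. And what of the two partners? Between them, the substrate has given up charge at the transition state, and the fluorobenzyl bromide has taken up charge at the transition state.

Only the distances can settle the remaining two questions. For the breaking bond, the optimised structures have C4-Br9 at 1.98 Å at the reactant end and C4-Br9 measuring 2.49 Å at the saddle. The forecast of 2.36 Å for C4-Br9 ended up 0.13 Å too short.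

The new bond remains to be checked. Here the computed structures show O3-C4 measuring 1.44 Å in the path's last minimum and O3-C4 measuring 2.05 Å at the saddle point. The forecast of 2.00 Å for O3-C4 proved 0.05 Å too short. The potential was built to copy ωB97M-V with def2-TZVPD.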